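Which bonds have to be made and broken on the way through `CC(C)/[N:6]=[C:7](\C)[N-:4][N+:3]#[C:2]c1ccc(F)cc1>>CC(C)[n:6]1[c:7](C)[n:4][n:3][c:2]1-c1ccc(F)cc1`? One bond forms, C2-N6, and the drawing shows none that breaks. The open chain carries a positive formal charge on N3 and a negative one on N4, with the fluorophenyl group on C2 and the isopropyl group on N6. The new bond joins the two ends of that chain.

What becomes of the bonds already there? C2-N3 is a triple bond on the left and a ring bond on the right. In the ring as drawn, N4-C7 rises to a double bond and C7-N6 drops to a single bond. The product holds a five-membered ring and carries no formal charge. The step drawn here, read from left to right, is a ring closure of an N-imidoyl nitrile imine to a 4H-1,2,4-triazole.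

Three questions stay open once the atoms are read. How high does the saddle point stand, how does that height move when other levels score the same structures, and where does the step lead?

The height comes first, and a height needs a convention. What follows is electronic energy at ωB97M-V/def2-TZVP on geometries from B3LYP-D3(BJ)/def2-SVP in the gas phase, with each barrier counted from the reactant at its lowest located minimum, wherever nothing else is named. Closing C2-N6 takes, in the calculation, a 3.5 kcal/mol barrier above the reactant at its lowest located minimum, in electronic energy at ωB97M-V/def2-TZVP//B3LYP-D3(BJ)/def2-SVP in the gas phase.

Does that value stay put when the functional and basis set change and the structures stay? Side by side, one set of structures, the saddle point and the minima on both sides as optimised at B3LYP-D3(BJ)/def2-SVP, gives a barrier in electronic energy above the reactant at its lowest located minimum in the gas phase of 4.3 kcal/mol at B3LYP-D3(BJ)/def2-SVP, 3.1 kcal/mol at B3LYP-D3(BJ)/6-31G(d), 5.8 kcal/mol at M06-2X/def2-TZVP, 4.4 kcal/mol at PBE0-D3(BJ)/def2-TZVP and 3.5 kcal/mol at ωB97M-V/def2-TZVP.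

How does each of the others stand against the level that produced the geometries? Taking the pairs one at a time, set against B3LYP-D3(BJ)/def2-SVP, B3LYP-D3(BJ)/6-31G(d)//B3LYP-D3(BJ)/def2-SVP lowers the barrier, counted from the reactant at its lowest located minimum, by 1.2 kcal/mol; both barriers are in electronic energy in the gas phase. The next pair is this: set against B3LYP-D3(BJ)/def2-SVP, M06-2X/def2-TZVP//B3LYP-D3(BJ)/def2-SVP raises the barrier, counted from the reactant at its lowest located minimum, by 1.5 kcal/mol; both barriers are in electronic energy in the gas phase. For the remaining pair, set against B3LYP-D3(BJ)/def2-SVP, PBE0-D3(BJ)/def2-TZVP//B3LYP-D3(BJ)/def2-SVP moves the barrier, counted from the reactant at its lowest located minimum, by 0.1 kcal/mol: the two values count as about the same; both barriers are in electronic energy in the gas phase.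

Where does the step lead, once the ring has closed?

The step shows a reaction energy of -60.2 kcal/mol between the minima at the two ends of the path, in electronic energy at ωB97M-V/def2-TZVP//B3LYP-D3(BJ)/def2-SVP in the gas phase. The same path shows a reaction energy of -51.8 kcal/mol between the minima at the two ends of the path, in electronic energy at B3LYP-D3(BJ)/def2-SVP in the gas phase.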